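Let's start at the reactant end of the path, with the two molecules as drawn, and I want you to read the atoms one by one. The small one is `[CH:3]#[N+:8][O-:4]`: a chain of three heavy atoms in which C3 carries the hydrogen and a triple bond to N8, and N8 carries O4. You can see a formal plus charge on N8 and a formal minus charge on O4. The other molecule is `Fc1cc(F)cc([C:9]#[N:2])c1`: a benzene ring with two fluorine atoms and a cyano group, where C9 is bonded to the ring and holds N2 by a triple bond. Now put both sides of the arrow next to each other: `[CH:3]#[N+:8][O-:4].Fc1cc(F)cc([C:9]#[N:2])c1>>Fc1cc(F)cc(-[c:9]2[o:4][n:8][cH:3][n:2]2)c1`. As drawn, from left to right, this step is a 1,3-dipolar cycloaddition of a nitrile oxide to a cyano group.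

Take the product and walk around its new ring: C9, O4, N8, C3, N2 and back to C9. That ring has five members, and the benzene ring with its two fluorine atoms stays attached to C9. So you can read off the bonds that must form: C3-N2 is a new bond, and O4-C9 is a new bond. N2 ends up bound to C3 and C9, and O4 ends up between C9 and N8. N8-O4, C3-N8 and N2-C9 remain in the ring as links.

Some things stay open, and we will ask each in its place. You need two conventions for that. The level is B3LYP-D3(BJ)/def2-SVP in the gas phase, the energies are given in electronic energy and a barrier is counted from the complex of the two partners, unless something else is named. Also, the bond orders are of Wiberg's kind, in the IAO basis and the charges are IAO charges.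

Now follow the path from the reactant end. Where does the transition state lie? 27% of the stretch of the path in which the bonds change lies before the transition state. Keep your eye on C3-N2 and O4-C9. The point at 26% of the stretch of the path in which the bonds change has an electronic energy at B3LYP-D3(BJ)/def2-SVP in the gas phase of 18.7 kcal/mol above the complex of the two partners, with 2.02 Å for C3-N2 (bond order 0.32), 2.34 Å for O4-C9 (0.18). How high is the barrier? The calculation gives a barrier of 18.7 kcal/mol in electronic energy above the complex of the two partners at B3LYP-D3(BJ)/def2-SVP in the gas phase. Beside it stands a barrier of 20.4 kcal/mol in electronic energy above the complex of the two partners at ωB97M-V/def2-TZVP//B3LYP-D3(BJ)/def2-SVP in the gas phase. Is the transition state early or late? Early or late is judged here by the bond orders: on average the two forming bonds have come 22% of their way at the transition state (early under 40%, late over 60%), which makes it early; the place on the way, in per cent of the stretch, is a second measure.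

Do the two new bonds change together or one after the other? Along the path C3-N2 changes before O4-C9. Where does each of them reach the middle of its change? C3-N2 reaches half of its change at 42% of the stretch of the path in which the bonds change, and O4-C9 reaches half of its change at 65% of that stretch. The path runs in one stage.

Now look again at C3-N2 and O4-C9. The point at 50% of the stretch of the path in which the bonds change has an electronic energy at B3LYP-D3(BJ)/def2-SVP in the gas phase of 7.2 kcal/mol above the complex of the two partners, with 1.67 Å for C3-N2 (bond order 0.79), 2.14 Å for O4-C9 (0.41). The path goes on beyond the point at 50% of that stretch: the energy there is still 58.4 kcal/mol above the minimum at the product end of the path. Over the whole path there is a reaction energy that comes to -51.2 kcal/mol in electronic energy between the minima at the two ends of the path at B3LYP-D3(BJ)/def2-SVP in the gas phase.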